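`C[Si](C)(C)O[C:3]1=[CH:6][CH2:9][S:7][CH:1]=[CH:5]1>>C[Si](C)(C)O/[C:3]([CH:6]=[CH2:9])=[CH:5]/[CH:1]=[S:7]`

`[CH:3]1=[CH:6][CH2:9][S:7][CH:1]=[CH:5]1>>[CH:3](/[CH:6]=[CH2:9])=[CH:5]/[CH:1]=[S:7]`

The two reactions shown share their class: either one, taken from left to right as drawn, is a six-electron ring opening of a 2H-thiopyran, in which the bond from sulfur to the saturated ring carbon breaks, to an open-chain thiocarbonyl compound with a cis middle double bond.

The trimethylsiloxy member and the hydrogen member both have a six-membered ring with one sulfur atom on the left-hand side and an open chain on the right-hand side, and the same labels mark the same positions in both. On the left-hand side the ring runs S7, C1, C5, C3, C6, C9 and back to S7, with double bonds at C5-C1 and C6-C3; C9 is the saturated carbon. On the right-hand side the bond S7-C9 is gone, leaving a chain with sulfur at one end and C9 as a methylene end at the other. That chain has three double bonds that the left-hand side lacks: S7-C1, C3-C5 and C9-C6. C5-C1 and C6-C3 are single bonds there. The one group that is changed stands on C3. In the trimethylsiloxy member C3 bears an oxygen atom, which is bonded to a silicon atom with three methyl groups; in the hydrogen member C3 bears a hydrogen atom. C3 is itself an atom whose bonds change: on the left-hand side it is a ring carbon double-bonded to C6, on the right-hand side a chain carbon double-bonded to C5. On both sides the group stands on it, two bonds from C9 and, on the left-hand side, three from S7.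

Two reaction energies within 1.0 kcal/mol of each other are too close to call; otherwise the more negative one is named as the lower; what is compared throughout is the reaction energy at B3LYP-D3(BJ)/def2-SVP in the gas phase; right-hand side less left-hand side, taken between the reactant and the product, each at its lowest located minimum: that is either member's reaction energy; the structures of reactants and products were optimised once, at B3LYP-D3(BJ)/def2-SVP, and their harmonic frequencies come from that level too; in the free energies the temperature is 298.15 K and each molecule is an ideal gas at 1 atm.

In electronic energy the trimethylsiloxy member shows a reaction energy of 8.0 kcal/mol, the hydrogen member one of 12.9 kcal/mol; the difference comes to 4.9 kcal/mol, and the lower value belongs to the trimethylsiloxy member.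

For the reaction energy in free energy the calculation returns 6.5 kcal/mol for the trimethylsiloxy member and 10.7 kcal/mol for the hydrogen member; the two differ by 4.2 kcal/mol, with the trimethylsiloxy member the lower.

Run the hydrogen member's reaction forwards and the trimethylsiloxy member's backwards, on paper: the energy of that exchange is the hydrogen member's reaction energy less the trimethylsiloxy member's.

The trimethylsiloxy member's reaction energy shifts by -1.5 kcal/mol between electronic energy and free energy; the hydrogen member's shifts by -2.2 kcal/mol; the difference between the two changes by 0.7 kcal/mol, from +4.9 kcal/mol to +4.2 kcal/mol.

From 205 reactions of this class 222 pairs were formed and counted: by size, reaction energies shift by 2.8 kcal/mol in the median and differences change by 0.3 kcal/mol; eight in ten differences change by no more than 0.6 kcal/mol; for the 181 pairs that can be ranked in electronic energy, the ranking in free energy is the same in 171, reversed in none and too close to call in 10; this pair is part of that count.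

For one more pair from the class, estimate the difference in free energy by the one in electronic energy; eight times out of ten the two lie within 0.6 kcal/mol; in 171 of the 181 ranked pairs the lower member stays the same; for a single reaction energy the median shift is 2.8 kcal/mol, two times the difference's 0.3 kcal/mol or more; whether the harmonic treatment is right in itself, these counts do not say.

The rule, applied to this pair, misses by 0.7 kcal/mol, outside the 0.6 kcal/mol allowed; the ranking is the same both times: the trimethylsiloxy member lies lower in electronic energy and in free energy.

How often such an estimate holds was counted on some computed cases of the class; for further cases it may hold less often.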